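`COCc1cccc([C:6]#[N+:8][S-:2])c1.Br[C:4]#[CH:9]>>COCc1cccc(-[c:6]2[n:8][s:2][cH:9][c:4]2Br)c1`

`O=C(c1cccc([C:6]#[N+:8][S-:2])c1)C(F)(F)F.Br[C:4]#[CH:9]>>O=C(c1cccc(-[c:6]2[n:8][s:2][cH:9][c:4]2Br)c1)C(F)(F)F`

One class holds both reactions shown: taken from left to right as drawn, either one is a 1,3-dipolar cycloaddition of a nitrile sulfide to an alkyne.

The methoxymethyl member and the trifluoroacetyl member share the same reacting atoms. The left-hand side of each holds two molecules: an aryl nitrile sulfide, in which C6 is triple-bonded to N8 and N8 carries S2, and an alkyne with bromine on C4 and hydrogen on C9. N8 is drawn with a formal plus charge and S2 with a formal minus charge. The right-hand side of each is one neutral molecule with a new five-membered ring of three carbons, one nitrogen and one sulfur. Two bonds form, the same in both reactions: C6-C4 and S2-C9. The ring runs C6, N8, S2, C9, C4 and back to C6. The triple bonds of C6-N8 and C4-C9 are gone, and each of these atom pairs stays joined as a ring bond. The formal charges are gone as well.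

One group on the benzene ring changes from member to member: the methoxymethyl member has a methoxymethyl group, bound through its methylene carbon, and the trifluoroacetyl member has a trifluoroacetyl group, bound through its carbonyl carbon. On both sides of each reaction, this group stands meta to the ring carbon that carries C6. It sits further off: on no atom whose bonds change and next to none, with the benzene ring between it and C6.

Lower means further towards the negative; at 1.0 kcal/mol or less apart, two reaction energies are too close to call; structures are not part of the comparison: reactants and products are the gas-phase ones in both media; a reaction energy is, for both members, the difference between the separate, relaxed molecules of the two sides, left-hand side subtracted from right-hand side; the reaction energies compared are electronic ones, from the single level B3LYP-D3(BJ)/def2-SVP.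

In the gas phase the methoxymethyl member shows a reaction energy of -83.6 kcal/mol, the trifluoroacetyl member one of -85.4 kcal/mol; the two differ by 1.8 kcal/mol, with the trifluoroacetyl member the lower.

For the reaction energy in a conductor-like polarizable continuum model of toluene the calculation returns -82.0 kcal/mol for the methoxymethyl member and -83.7 kcal/mol for the trifluoroacetyl member, so that the trifluoroacetyl member lies 1.7 kcal/mol lower.

The difference, the trifluoroacetyl member's reaction energy less the methoxymethyl member's, is itself a reaction energy: that of a formal exchange, the trifluoroacetyl member's reaction run forwards and the methoxymethyl member's run backwards.

From the gas phase to the conductor-like model of toluene, +1.6 kcal/mol is the shift of the methoxymethyl member's reaction energy and +1.7 kcal/mol that of the trifluoroacetyl member's; with its sign, the difference is -1.8 kcal/mol before and -1.7 kcal/mol after the change, 0.1 kcal/mol apart.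

From 325 reactions of this class 434 pairs were formed and counted: 0.2 kcal/mol is the median size of a difference's change, 1.8 kcal/mol that of a reaction energy's shift; in eight pairs out of ten the change is 0.5 kcal/mol or less; a lower member can be named in the gas phase in 229 pairs: in the conductor-like model of toluene the same member is lower in 209, the other in none, and the call is too close in 20; the pairs counted for the class include this pair.

In the case of one more pair from this class, carry the difference in the gas phase over unchanged; eight times out of ten the difference in the conductor-like model of toluene lies within 0.5 kcal/mol of that; in 209 of the 229 ranked pairs the lower member stays the same; for a single reaction energy the median shift is 1.8 kcal/mol: at least twice a difference's 0.2 kcal/mol; agreement between the two settings is counted; the accuracy of the continuum model is a separate matter.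

In this pair the difference changes by 0.1 kcal/mol, within the rule's 0.5 kcal/mol; and the trifluoroacetyl member keeps the lower reaction energy from the gas phase to the conductor-like model of toluene.

How often such an estimate holds was counted on some computed cases of the class; for further cases it may hold less often.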